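`CC(=O)[N-:8]/[N+:3](C)=[N:6]/C(F)(F)F.FC(F)(F)[C:7]#[CH:9]>>CC(=O)[N:8]1[N:3](C)[N:6](C(F)(F)F)[CH:9]=[C:7]1C(F)(F)F`

`CC(=O)[N-:8]/[N+:3](C)=[N:6]/C(F)(F)F.FC(F)[C:7]#[CH:9]>>CC(=O)[N:8]1[N:3](C)[N:6](C(F)(F)F)[CH:9]=[C:7]1C(F)F`

Each of the two reactions drawn here, read from left to right, is a 1,3-dipolar cycloaddition of an azimine to an alkyne.

The single change sits on C7: the trifluoromethyl member has a trifluoromethyl group there, and the difluoromethyl member has a difluoromethyl group, with one fluorine replaced by a hydrogen. C7 is one of the two alkyne carbons and gains a bond in the reaction, so the changed group stands directly on a reacting atom. Everything else in the two drawings is the same. The azimine is a chain of three nitrogens: N8, N3 and N6. N8 carries the negative charge and an acetyl group. N3 carries the positive charge and a methyl group. N6 is double-bonded to N3 and carries a trifluoromethyl group of its own, present in both members. The alkyne is terminal: C9 bears a hydrogen, and C7 bears the fluorinated group. In both members two bonds form, N6-C9 and N8-C7, and no bond breaks. N6-N3 drops to a single bond. C9-C7, a triple bond in the alkyne, is a double bond in the product. The products are neutral rings of five atoms: N8, N3, N6, C9 and C7. In the ring the acetyl group stays on N8, the methyl group on N3, the trifluoromethyl group on N6 and the hydrogen on C9. C7 keeps the group of its member, trifluoromethyl or difluoromethyl, and is bonded to N8.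

The two barriers have one kind of zero: the separated molecules; gaps of 1.0 kcal/mol or less are left uncalled; the numbers compared are electronic energies in the gas phase; no structure is optimised anew for either level: the geometries are those of B3LYP-D3(BJ)/def2-SVP.

At B3LYP-D3(BJ)/def2-SVP the calculation gives 6.4 kcal/mol for the trifluoromethyl member and 3.6 kcal/mol for the difluoromethyl member; the gap is 2.8 kcal/mol, and the lower barrier is the difluoromethyl member's.

For the trifluoromethyl member the barrier at B3LYP-D3(BJ)/def2-TZVP is 12.7 kcal/mol, for the difluoromethyl member it is 9.4 kcal/mol; between the two lies a gap of 3.3 kcal/mol, the difluoromethyl member being the lower.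

The change from B3LYP-D3(BJ)/def2-SVP to B3LYP-D3(BJ)/def2-TZVP moves the trifluoromethyl member's barrier by +6.3 kcal/mol and the difluoromethyl member's by +5.8 kcal/mol; the difluoromethyl member's barrier less the trifluoromethyl member's makes a gap of -2.8 kcal/mol before the change and of -3.3 kcal/mol after, a move of 0.5 kcal/mol.

Over 532 counted pairs, made of 359 reactions of this class, 5.1 kcal/mol is the median size of a barrier's move and 0.6 kcal/mol that of a gap's; eight of ten gaps move by 1.4 kcal/mol or less; counted over the 355 pairs whose gap is called at B3LYP-D3(BJ)/def2-SVP: the same order at B3LYP-D3(BJ)/def2-TZVP in 311, the other order in none, too close to call in 44; the count holds this pair too.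

If a further pair of this class is in question, carry the gap over from B3LYP-D3(BJ)/def2-SVP to B3LYP-D3(BJ)/def2-TZVP unchanged and allow 1.4 kcal/mol, which covers eight cases of ten; a barrier by itself moves by 5.1 kcal/mol in the median, at least twice as far as a gap (0.6 kcal/mol); these numbers are on the change of level alone, not on how true either level is.

With 0.5 kcal/mol, the move of this pair's gap lies within the 1.4 kcal/mol that eight of ten keep; and the order stands: the lower barrier is the difluoromethyl member's at B3LYP-D3(BJ)/def2-SVP and at B3LYP-D3(BJ)/def2-TZVP.

How often such an estimate holds was counted on some computed cases of the class; for further cases it may hold less often.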